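What did the forecaster have to work with? You should know that it saw the drawn structures and the bonds that change, and it saw no number of the calculation. Here is the reaction as drawn: `c1ccc(CC/[CH:3]=[CH:7]/C(c2occc2)=O)cc1.C1[CH:2]=[CH:6][CH:5]=[CH:8]1.N(C(Nc1cc(C(F)(F)F)cc(c1)C(F)(F)F)=S)c1cc(C(F)(F)F)cc(C(F)(F)F)c1>>c1(ccco1)C(=O)[C@H:7]1[C@H:2]2[CH:6]=[CH:5][C@@H:8]([C@@H:3]1CCc1ccccc1)C2.c1c(cc(NC(Nc2cc(cc(c2)C(F)(F)F)C(F)(F)F)=S)cc1C(F)(F)F)C(F)(F)F`. Read left to right, the step is a Diels-Alder reaction of an unsaturated carbonyl compound with a thiourea or squaramide beside it.

Read the labels with me. C7 carries the carbonyl group with its furan ring, and C3 carries the phenylethyl chain. C8 and C2 are the two ends of the diene in the cyclopentadiene. Two bonds form, C3-C8 and C7-C2, and the diaryl thiourea stands unchanged on both sides.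

So what would you reason from that alone? The forecaster pictured the diaryl thiourea binding the ketone oxygen through its two N-H groups. It reasoned that this binding should draw positive character onto C3. It expected the cyclopentadiene to attack C3 through C8 first. It expected C3-C8 to be the shorter forming bond at the saddle point and C7-C2 the longer one. It reasoned that C7 should carry developing enolate character. It thought the phenylethyl chain on C3 should close that gap a little, but it judged that the pull of the ketone should outweigh the chain.

And the barrier? The forecaster reasoned that the locked ring of the cyclopentadiene should react readily with an enone. It expected the alkyl group on C3 and the furan ring to push the barrier up. It judged that the binding of the thiourea should pull the other way.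

Now you can turn to the calculation. The scale is gas-phase electronic energy, from the path's first minimum; at the start of the path the molecules lie together as one complex. Energies and geometries rest on a neural network potential, OrbMol v2. The potential approximates ωB97M-V in def2-TZVPD. A small network taught on related steps at the potential's target DFT level corrected geometries and energies alike.

How high does the step climb? The calculation shows a 14.1 kcal/mol barrier. The blind forecast of 13.5 kcal/mol for the barrier turned out 0.6 kcal/mol too low. The step as a whole comes with a -23.9 kcal/mol reaction energy between the minima at either end, with the products still together as one complex. One conformer and arrangement of the partners was followed, and a lower one may exist.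

What do the bonds look like at the transition state? The bond orders are Wiberg values, by GFN2-xTB. The two new bonds show a C3-C8 bond order of 0.44 in the transition state and a C7-C2 bond order of 0.16. The alkene of the substrate has a C7-C3 bond order of 1.39. Inside the diene you find a C8-C5 bond order of 1.40, a C5-C6 bond order of 1.37 and a C6-C2 bond order of 1.54.

Now the lengths, with the product as your yardstick: it has a C3-C8 length of 1.56 Å at the product end and C7-C2 at 1.58 Å at the path's product end. The computed saddle point has C3-C8 at 2.01 Å. The guess of 2.08 Å for C3-C8 turned out 0.07 Å too long. Its other new bond stands with C7-C2 at 2.52 Å in the transition structure. The forecast of 2.65 Å for C7-C2 turned out 0.13 Å too long. Not drawn is a hydrogen bond at all three points, from a hydrogen on nitrogen of the diaryl thiourea to a carbonyl oxygen. The drawing leaves out a hydrogen bond from another hydrogen on nitrogen of the diaryl thiourea to a carbonyl oxygen, present at all three points. The carbonyl group on the alkene lies under the diene (endo), and the other approach is not told here.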